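Let us start with what the drawing gives us, here for the 2-pyridyl member: `C/[N+:3]([CH2-:8])=[CH:6]\[C:1](C)=O.c1ccc([C:2]#[CH:9])nc1>>C[N:3]1[CH2:8][CH:9]=[C:2](c2ccccn2)[C@@H:6]1[C:1](C)=O`. The first molecule, `[CH2-:8]/[N+:3](C)=[CH:6]/[C:1](C)=O`, has N3 in the middle, with a methyl group on it. N3 is joined to a bare methylene end, C8, and to C6, which carries the acetyl group. The second molecule, `[CH:9]#[C:2]c1ccccn1`, is a terminal alkyne: C9 bears a hydrogen and C2 bears the 2-pyridyl ring. Two bonds form, C6-C2 and C8-C9, and they close a ring through N3. Now we make the one change. The other member uses `[CH:9]#[C:2]C(F)(F)F`, with a trifluoromethyl group on C2 where the ring stood. The first molecule stays as it was. The varied group therefore sits directly on an atom that gains a bond.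

What might we look for from the structures alone? The forecaster pictured negative charge collecting on C2 as the alkyne bent. The forecaster thought the trifluoromethyl group would stabilize that charge through the sigma framework alone. It reasoned that the 2-pyridyl ring would lower the acceptor orbital by conjugation and would spread the charge over the ring. The forecaster expected the 2-pyridyl member to have the lower barrier. The forecaster judged that the trifluoromethyl alkyne would also be a good acceptor, and that this should keep the gap in check.

Read every energy as electronic energy at ωB97M-V/def2-TZVP on geometries from B3LYP-D3(BJ)/def2-SVP in the gas phase unless the sentence names something else, and every barrier as measured from the separated molecules. The blind forecast that the 2-pyridyl member would have the lower barrier does not hold: the barrier in electronic energy above the separated molecules at ωB97M-V/def2-TZVP//B3LYP-D3(BJ)/def2-SVP in the gas phase for the trifluoromethyl member, -0.8 kcal/mol, is lower than that for the 2-pyridyl member, 0.6 kcal/mol. On the gap itself, the blind forecast of 2.0 kcal/mol for the gap by which the 2-pyridyl member would lie below the other, both barriers taken in electronic energy above the separated molecules at ωB97M-V/def2-TZVP//B3LYP-D3(BJ)/def2-SVP in the gas phase, came out 3.4 kcal/mol too large. In the calculation, the barrier in electronic energy above the separated molecules at ωB97M-V/def2-TZVP//B3LYP-D3(BJ)/def2-SVP in the gas phase of the 2-pyridyl member lies 1.4 kcal/mol above that of the trifluoromethyl member. A second pair of barriers stands beside these: the barrier in electronic energy above the separated molecules at B3LYP-D3(BJ)/def2-SVP in the gas phase for the trifluoromethyl member, -4.5 kcal/mol, and that for the 2-pyridyl member, -3.9 kcal/mol, are about the same. Where does the step end? For the two products, the calculation has it that the reaction energy in electronic energy between the separate, relaxed molecules of the two sides at ωB97M-V/def2-TZVP//B3LYP-D3(BJ)/def2-SVP in the gas phase for the 2-pyridyl member, -79.1 kcal/mol, is higher than that for the trifluoromethyl member, -81.9 kcal/mol.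

Now we go to the transition state of each member. Charges are IAO charges and bond orders are Wiberg bond orders in the IAO basis, at B3LYP-D3(BJ)/def2-SVP. As for its place on the path, the transition state is early in both members. The two members are about the same in the mean share of their change in bond order that the two forming bonds have made, the charge on C6 and the charge on C8, all at the transition state. How evenly do the two forming bonds, C6-C2 and C8-C9, change? On that question, the synchronicity at the transition state of the trifluoromethyl member, 0.86, is larger than that at the transition state of the 2-pyridyl member, 0.62. The varied group stands on C2, and we look at that atom next. Here the charge on C2 at the transition state of the 2-pyridyl member, -0.04 e, is more positive than that at the transition state of the trifluoromethyl member, -0.13 e. Its neighbour in the alkyne is the terminal carbon. At that atom, the charge on C9 at the transition state of the trifluoromethyl member, -0.19 e, is more positive than that at the transition state of the 2-pyridyl member, -0.23 e.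

Does the charge on C9 at the transition state go along with the barrier here?

In this pair the lower barrier in electronic energy above the separated molecules at ωB97M-V/def2-TZVP//B3LYP-D3(BJ)/def2-SVP in the gas phase goes with the less negative charge on C9 at the transition state.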